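A first look, with only the drawing in hand: `[OH-:7].C[S+:5](C)[CH2:3]C1CC1>>C1CC1[CH2:3][OH:7].C[S:5]C`. The step drawn here, read from left to right, is a bimolecular nucleophilic substitution at an onium salt by an anion. Partner A is `[OH-:7]`, which bears O7, and partner B is `C[S+:5](C)[CH2:3]C1CC1`, which bears C3 and S5. The drawing gives me the essentials, and I go through them one at a time. O7 carries one hydrogen and a negative formal charge. S5 carries two methyl groups, the methylene carbon C3 and a positive formal charge. C3 links S5 to the ring. O7-C3 forms. C3-S5 breaks. The ring stays intact on the product side, and the two methyl groups stay on S5. The right side shows an alcohol and a neutral sulfide.

Now I follow somebody who saw only this drawing. The forecaster pictured O7 coming in at C3 from the side opposite S5. The forecaster reasoned that a strong anion would be meeting a cation with an excellent leaving group. It expected an easy climb from the bound complex. The forecaster argued that an ion pair would become two neutral molecules, so the step should run strongly downhill. The forecaster concluded that the transition state should come early. C3-S5 should be stretched from its normal length, and O7-C3 should still be long.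

Now the calculation, one item at a time. What lies between the two ends? Along the path the bonds change in one stage. I commit to a single saddle point and go to the breaking bond. The path opens with C3-S5 measuring 1.84 Å at the reactant end of the path. The saddle point has C3-S5 measuring 2.26 Å at the transition state. The forecast of 2.25 Å for C3-S5 proved 0.01 Å too short, which counts as a hit.

Next I turn to the forming bond. The same structure holds O7-C3 measuring 2.28 Å. The forecast of 2.15 Å for O7-C3 proved 0.13 Å too short, which counts as a hit. Next comes O7-C3 measuring 1.43 Å at the product end of the path.

Lengths are settled, and I move to bond orders and charges. The bond orders are of Wiberg's kind, in the IAO basis and the charges are IAO charges, at B3LYP-D3(BJ)/ma-def2-SVP (with p functions on hydrogen). The saddle point carries O7-C3 with a bond order of 0.27 at the transition state and C3-S5 with a bond order of 0.53. O7-C3 stands at 26% of its change in bond order, and C3-S5 stands at 44% of its change in bond order. The two forming and breaking bonds have made 35% of their change in bond order on average. As to the look of the saddle point, the blind forecast that the transition state would be early holds: this is an early transition state.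

Now the three atoms at the reacting centre. They start from O7 with a charge of -1.16 e at the reactant end of the path, C3 with a charge of -0.33 e and S5 with a charge of 0.71 e. The saddle point then has O7 with a charge of -1.08 e at the transition state, C3 with a charge of -0.13 e and S5 with a charge of 0.39 e.

Which pair of orbitals faces each other? Partner A brings the HOMO of partner A at -5.6 eV at B3LYP-D3(BJ)/ma-def2-SVP (with p functions on hydrogen). Partner B brings the LUMO of partner B at -0.3 eV at B3LYP-D3(BJ)/ma-def2-SVP (with p functions on hydrogen). The gap from the HOMO of partner B to the LUMO of partner A at B3LYP-D3(BJ)/ma-def2-SVP (with p functions on hydrogen), 10.6 eV, is larger than the gap from the HOMO of partner A to the LUMO of partner B at B3LYP-D3(BJ)/ma-def2-SVP (with p functions on hydrogen), 5.3 eV. I note that and go on.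

Only the energies remain, and I need their convention before I touch one. Unless something else is named, an energy here is an electronic energy at M06-2X/def2-TZVP on geometries from B3LYP-D3(BJ)/ma-def2-SVP (with p functions on hydrogen) in a conductor-like polarizable continuum model of acetonitrile and a barrier is counted from the complex of the two partners; the geometries were optimised in that medium too. Who pays for reaching the saddle point? The electronic distortion energy of partner B at B3LYP-D3(BJ)/ma-def2-SVP (with p functions on hydrogen) in a conductor-like polarizable continuum model of acetonitrile, 16.2 kcal/mol, is larger than that of partner A, 0.0 kcal/mol. I can now write the whole balance from the separated molecules. The 0.0 kcal/mol of electronic energy to distort partner A, the 16.2 kcal/mol of electronic energy to distort partner B and the electronic interaction energy of -6.5 kcal/mol between them add up to the barrier of 9.7 kcal/mol in electronic energy above the separated molecules at B3LYP-D3(BJ)/ma-def2-SVP (with p functions on hydrogen) in a conductor-like polarizable continuum model of acetonitrile. Then I look at the two ends of the path. They stand apart by a -36.8 kcal/mol reaction energy at M06-2X/def2-TZVP//B3LYP-D3(BJ)/ma-def2-SVP (with p functions on hydrogen) in a conductor-like polarizable continuum model of acetonitrile, in electronic energy, between the minima at the two ends of the path. One question is left: how high is the step from the complex of the two partners? The calculation gives a barrier of 21.2 kcal/mol at M06-2X/def2-TZVP//B3LYP-D3(BJ)/ma-def2-SVP (with p functions on hydrogen) in a conductor-like polarizable continuum model of acetonitrile, in electronic energy, above the complex of the two partners. The blind forecast of 13.0 kcal/mol for the barrier in electronic energy above the complex of the two partners at M06-2X/def2-TZVP//B3LYP-D3(BJ)/ma-def2-SVP (with p functions on hydrogen) in a conductor-like polarizable continuum model of acetonitrile proved 8.2 kcal/mol too low.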